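At the reactant end of the path the atoms are bonded as on the left of this reaction: `C[S:7]Cc1ccoc1.COC(=O)[CH2:1][Cl:8]>>COC(=O)[CH2:1][S@@+:7](C)Cc1ccoc1.[Cl-:8]`. As drawn, from left to right, this step is a bimolecular alkylation of a sulfide by an alkyl halide to a sulfonium salt.

The sulfide has S7 joined to two carbons. One is a methyl carbon. The other is a methylene carbon that links S7 to a ring. That ring has five atoms, four carbons and one oxygen. In the second partner, C1 is a methylene carbon that carries Cl8 and the ester group. The ester group ends in a methoxy group. Neither partner bears a formal charge.

On the right of the reaction, S7 is joined to three carbons and bears a positive charge, and Cl8 stands alone as an anion. Two bonds are involved: S7-C1 forms and C1-Cl8 breaks. C1 is bonded to Cl8 on the left and to S7 on the right. C1 keeps its ester group and both hydrogens. The ring, the methyl carbon and the ester group are bonded the same way on both sides. The atoms to keep in view are S7, C1 and Cl8.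

The path can now be followed from the left side to the right. Unless something else is named, an energy here is an electronic energy at B3LYP-D3(BJ)/ma-def2-SVP (with p functions on hydrogen) in a conductor-like polarizable continuum model of acetonitrile, and a barrier is counted from the complex of the two partners; the geometries were optimised in that medium too. By bond order is meant the Wiberg bond order in the IAO basis, by charge the IAO charge. The path has a single stage.

Where on the path does the transition state lie? The transition state lies at 47% of the stretch of the path in which the bonds change.

What do S7-C1 and C1-Cl8 look like there? At 47% of the stretch of the path in which the bonds change the electronic energy at B3LYP-D3(BJ)/ma-def2-SVP (with p functions on hydrogen) in a conductor-like polarizable continuum model of acetonitrile is 14.1 kcal/mol above the complex of the two partners, with S7-C1 at 2.44 Å (bond order 0.40), C1-Cl8 at 2.35 Å (0.43).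

How far has the change in bond order come at this point, counted over the two bonds? The two forming and breaking bonds have made 48% of their change in bond order at the transition state, on average: by that measure (under 40% early, over 60% late) it is central; where it lies on the way, in per cent of the stretch, is another measure.

How high is the barrier? The calculation finds a barrier of 14.1 kcal/mol in electronic energy above the complex of the two partners at B3LYP-D3(BJ)/ma-def2-SVP (with p functions on hydrogen) in a conductor-like polarizable continuum model of acetonitrile. Beside it stands a barrier of 22.4 kcal/mol in electronic energy above the complex of the two partners at ωB97M-V/def2-TZVP//B3LYP-D3(BJ)/ma-def2-SVP (with p functions on hydrogen) in a conductor-like polarizable continuum model of acetonitrile.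

The path goes on toward the right side of the reaction. Again S7-C1 and C1-Cl8 are the bonds to read, and here at 73% of the stretch of the path in which the bonds change the electronic energy at B3LYP-D3(BJ)/ma-def2-SVP (with p functions on hydrogen) in a conductor-like polarizable continuum model of acetonitrile is 9.0 kcal/mol above the complex of the two partners, with S7-C1 at 2.18 Å (bond order 0.69), C1-Cl8 at 2.61 Å (0.16).

The point at 73% of that stretch is not the path's end: its energy stands 13.8 kcal/mol above the minimum at the product end of the path. The step has a reaction energy in electronic energy between the minima at the two ends of the path at B3LYP-D3(BJ)/ma-def2-SVP (with p functions on hydrogen) in a conductor-like polarizable continuum model of acetonitrile that comes to -4.8 kcal/mol.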